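`FC(F)(F)OC[C:4]1([Cl:6])[N:1]=[N:7]1>>FC(F)(F)OC[C:4][Cl:6].[N:1]#[N:7]`

`CC(C)CC[C:4]1([Cl:6])[N:1]=[N:7]1>>CC(C)CC[C:4][Cl:6].[N:1]#[N:7]`

One class holds both reactions shown: taken from left to right as drawn, either one is a loss of dinitrogen from a diazirine to a carbene.

Both the trifluoromethoxy member and the isobutyl member have the same kind of ring on the left: a three-membered diazirine ring of one carbon and two nitrogens, with a double bond between the nitrogens. In both, the ring carbon is C4, the nitrogens are N1 and N7, and C4 bears chlorine Cl6 plus a methylene. On the right of each arrow stand two separate molecules: dinitrogen, made up of N1 and N7, and a carbene, with C4 as the carbene carbon, bonded to Cl6 and to that methylene. Bond changes, the same for both: C4-N1 breaks and C4-N7 breaks, which opens the ring. N1-N7 is drawn double on the left and triple on the right. No pair of atoms is bonded on the right that is unbonded on the left. Now the one thing that differs. The methylene on C4 carries the trifluoromethoxy group, through its oxygen, in the trifluoromethoxy member, and the isobutyl group in the isobutyl member. On both sides of the arrow that group has the methylene between it and C4, so it sits on no atom whose bonds change and next to none.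

A difference of 1.0 kcal/mol or less is too close to call; above that, the lower reaction energy is the more negative or less positive one; a reaction energy is, for both members, the difference between the separate, relaxed molecules of the two sides, left-hand side subtracted from right-hand side; neither the kind of energy nor the level changes: each number is an electronic reaction energy at B3LYP-D3(BJ)/def2-SVP; the same structures, those optimised in the gas phase, are used in both media. The reaction energies in the gas phase are 11.7 kcal/mol (the trifluoromethoxy member) and 15.6 kcal/mol (the isobutyl member); the trifluoromethoxy member's reaction energy is the lower of the two, by 3.9 kcal/mol. For the reaction energy in a conductor-like polarizable continuum model of acetonitrile the calculation returns 9.7 kcal/mol for the trifluoromethoxy member and 13.3 kcal/mol for the isobutyl member; the two differ by 3.6 kcal/mol, with the trifluoromethoxy member the lower. The difference, the isobutyl member's reaction energy less the trifluoromethoxy member's, is what a formal exchange would cost or give: the isobutyl member's reaction forwards together with the trifluoromethoxy member's backwards. On going from the gas phase to the conductor-like model of acetonitrile the reaction energy of the trifluoromethoxy member shifts by -2.0 kcal/mol, the one of the isobutyl member by -2.3 kcal/mol; that takes the difference from +3.9 kcal/mol to +3.6 kcal/mol: a change of 0.3 kcal/mol. For this class the count runs over 75 pairs, which draw on 57 reactions: the median sizes are 1.6 kcal/mol for the shift of a reaction energy and 0.3 kcal/mol for the change of a difference; in eight pairs out of ten the change stays at 0.5 kcal/mol or less; of 55 pairs with a lower member in the gas phase, that member is still the lower in the conductor-like model of acetonitrile in 53, the other one in none, and the call is too close in 2; this pair is part of that count. If the pair is a new one of this class, take the difference in the conductor-like model of acetonitrile to be its value in the gas phase: within 0.5 kcal/mol of that value eight times out of ten; of the 55 ranked pairs the ranking survives in 53; one reaction energy alone shifts by 1.6 kcal/mol in the median, at least double the 0.3 kcal/mol of a difference; the accuracy of the continuum model is not what these counts test. Carried over unchanged, this pair's difference would be off by 0.3 kcal/mol, within the 0.5 kcal/mol allowed; the ranking is the same both times: the trifluoromethoxy member lies lower in the gas phase and in the conductor-like model of acetonitrile.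

How often such an estimate holds was counted on some computed cases of the class; for further cases it may hold less often.

The gas-phase reaction energies are better taken from ωB97M-V/def2-TZVP, which on the same geometries gives +5.5 kcal/mol for the trifluoromethoxy member and +9.8 kcal/mol for the isobutyl member.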